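Notes to self on the formate fragmentation `O=[CH:5][O:8][CH:3]1CC1>>O=[CH2:5].C1C[C:3]1=[O:8]`. Start with what the drawing shows. The reactant `O=[CH:5][O:8][CH:3]1CC1` is a formate ester of a three-membered carbon ring. C5 is the formyl carbon: it carries its own hydrogen, a doubly bonded oxygen, and the ester oxygen O8. O8 bridges C5 and C3. C3 is a ring carbon, joined to the two ring methylene groups, and it holds H3. The products are `C=O` and `O=C1CC1`.

Bookkeeping from reactant to products: H3 leaves C3, so C3-H3 breaks. It ends up on the formyl carbon, so C5-H3 forms. The ester link C5-O8 breaks, and O8 stays with the ring. O8-C3 rises to a double bond, which gives the ring ketone. The atoms involved are C5, O8, C3 and H3, and at the saddle point these reacting atoms form a ring of four atoms.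

The saddle point and the minima on both sides of it were optimised at B3LYP-D3(BJ)/def2-SVP; the other levels are single points on those geometries. Questions to keep open: how high is the climb for this hydrogen shift, where do the products end up against the ester, and how does each number move when the level changes?

Convention before any energy: what follows is electronic energy at B3LYP-D3(BJ)/def2-SVP in the gas phase wherever nothing else is named, with each barrier counted from the minimum at the reactant end of the path. The calculation gives an 80.8 kcal/mol barrier in electronic energy above the minimum at the reactant end of the path at B3LYP-D3(BJ)/def2-SVP in the gas phase. For the product side it gives a reaction energy of 38.1 kcal/mol in electronic energy between the minima at the two ends of the path at B3LYP-D3(BJ)/def2-SVP in the gas phase.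

Next, the same functional and basis set with the dispersion term left off. The calculation gives an 81.1 kcal/mol barrier in electronic energy above the minimum at the reactant end of the path at B3LYP/def2-SVP//B3LYP-D3(BJ)/def2-SVP in the gas phase. As for the shift, going from B3LYP-D3(BJ)/def2-SVP to B3LYP/def2-SVP//B3LYP-D3(BJ)/def2-SVP, in electronic energy in the gas phase, moves the barrier, counted from the minimum at the reactant end of the path, by 0.3 kcal/mol, which counts as about the same. The product side comes out as a reaction energy of 37.7 kcal/mol in electronic energy between the minima at the two ends of the path at B3LYP/def2-SVP//B3LYP-D3(BJ)/def2-SVP in the gas phase.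

Then the other functional with the other basis set. Here the calculation gives an 85.5 kcal/mol barrier in electronic energy above the minimum at the reactant end of the path at M06-2X/def2-TZVP//B3LYP-D3(BJ)/def2-SVP in the gas phase. The product side comes out as a reaction energy of 40.9 kcal/mol in electronic energy between the minima at the two ends of the path at M06-2X/def2-TZVP//B3LYP-D3(BJ)/def2-SVP in the gas phase. Against the geometry's own level, going from B3LYP-D3(BJ)/def2-SVP to M06-2X/def2-TZVP//B3LYP-D3(BJ)/def2-SVP, in electronic energy in the gas phase, raises the barrier, counted from the minimum at the reactant end of the path, by 4.6 kcal/mol.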